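`Cl[C:5]#[N+:8][O-:7].O=C1C=CC(=O)N1C[CH:3]=[CH2:2]`

Let us begin with the ring in which everything happens: five atoms, C5, N8 and O7 from one partner, C2 and C3 from the other. We draw the first partner as `Cl[C:5]#[N+:8][O-:7]`. It is a chain of three heavy atoms with a chlorine on the carbon end, a formal positive charge on N8 and a formal negative charge on O7. The second partner is `O=C1C=CC(=O)N1C[CH:3]=[CH2:2]`. It carries two carbon-carbon double bonds: one inside the imide ring, and one at the end of the allyl arm on nitrogen. The labels tell us that the allyl one reacts, with C3 as the inner carbon next to the methylene group and C2 as the terminal methylene end.

The product is `O=C1C=CC(=O)N1C[C@@H:3]1[C:5](Cl)=[N:8][O:7][CH2:2]1`. Reading it against the starting structures, C5-C3 forms and O7-C2 forms, and these two new bonds close the ring. Inside the old chain, C5-N8 drops to a double bond, and in the alkene C3-C2 drops to a single bond. The chlorine stays on C5, and C3 becomes a stereocentre that holds the arm to the imide.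

So here are our questions for the board. How many stages does the path have? Where on it does the transition state lie? How long are the two new bonds there, and how high is the top?

We need our conventions written in the corner: the bond orders are of Wiberg's kind, in the IAO basis and the charges are IAO charges. For energies, unless something else is named, an energy here is an electronic energy at B3LYP-D3(BJ)/def2-SVP in the gas phase, and a barrier is counted from the complex of the two partners.

Now we walk from the reactant end. On the overall form of the journey, the path has a single stage. As for the location of the top, judged by how far the bond changes have come, the transition state is early.

At that top we look at the two gaps across the ring, carbon to carbon and oxygen to carbon. The calculation finds that at 30% of the stretch of the path in which the bonds change the electronic energy at B3LYP-D3(BJ)/def2-SVP in the gas phase is 11.6 kcal/mol above the complex of the two partners, with C5-C3 at 2.28 Å (bond order 0.25), O7-C2 at 2.37 Å (0.21).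

That energy is the height we asked about. The optimised saddle point stands for a barrier in electronic energy above the complex of the two partners at B3LYP-D3(BJ)/def2-SVP in the gas phase that comes to 11.6 kcal/mol. A single-point energy on the same geometries returns a barrier in electronic energy above the complex of the two partners at ωB97M-V/def2-TZVP//B3LYP-D3(BJ)/def2-SVP in the gas phase that comes to 15.1 kcal/mol.

Next we ask where each new bond passes the midpoint of its own change. For the carbon-carbon contact, C5-C3 reaches half of its change at 48% of the stretch of the path in which the bonds change. For the oxygen-carbon contact, O7-C2 reaches half of its change at 54% of that stretch.

What remains is the product end of the stretch. There we look at the same two distances once more, now as ring bonds of the closed heterocycle, and at the energy relative to our starting complex. In the computed path, at 96% of the stretch of the path in which the bonds change the electronic energy at B3LYP-D3(BJ)/def2-SVP in the gas phase is 32.7 kcal/mol below the complex of the two partners, with C5-C3 at 1.59 Å (bond order 0.94), O7-C2 at 1.68 Å (0.83).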